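Bonds to make and break, labelled in `C[Se@@:3](=[O:2])[C@H:5]1CC[CH2:1]1>>C[Se:3][OH:2].C1C[CH:1]=[CH:5]1`: H1-O2 forms, H1-C1 and C5-Se3 break. The step drawn here, read from left to right, is a selenoxide syn elimination. Left side, one molecule: Se3 carries a methyl group, the doubly bonded O2 and a cyclobutane ring, attached through C5. Ring count: C5, two unlabelled methylene carbons and C1, four carbons in all. C5 holds one hydrogen besides Se3 and its two ring neighbours. C1 is the ring methylene directly bonded to C5, and H1 is one of its two hydrogens. Right side, two molecules. One is a selenenic acid, in which Se3 is singly bonded to O2 and O2 carries the former H1. The other is cyclobutene, where C1-C5 rises to a double bond. As its zero a barrier has the reactant at its lowest located minimum; every structure stays as optimised in the gas phase; a solvent model changes the energy alone; one level serves throughout, B3LYP-D3(BJ)/def2-SVP, and the energies are electronic. This step has a barrier of 22.4 kcal/mol in the gas phase and one of 25.5 kcal/mol in a conductor-like polarizable continuum model of acetonitrile; that makes a shift of +3.1 kcal/mol. Looking at all 134 counted steps of this class, this change of medium moves the barrier by +2.1 kcal/mol in the median; +0.8 kcal/mol to +3.0 kcal/mol covers eight of ten steps; this step is one of the counted; it lies above that span. With a further step of the class in view, the class's rule gives that step's barrier in the conductor-like model of acetonitrile as the one in the gas phase plus 2.1 kcal/mol; the margin on that is 1.3 kcal/mol, the span's greatest distance from the median; the margin is as wide as the shift scatters in the class and says nothing of a model's accuracy; the margin of this class is larger than half of its median shift (1.3 kcal/mol against 2.1 kcal/mol): in eight of ten counted steps the barrier shifts the same way, by +0.8 kcal/mol at one end and +3.0 kcal/mol at the other. With this step's own numbers the rule reads 22.4 kcal/mol plus 2.1 kcal/mol, or 24.5 kcal/mol; in the conductor-like model of acetonitrile the calculation finds 25.5 kcal/mol; the two lie 1.0 kcal/mol apart, inside the margin; the barrier in the gas phase, left as it is, lies 3.1 kcal/mol from the value computed in the conductor-like model of acetonitrile; the margin goes by the span's longer side, so a step past the end that lies nearer the median may still be inside it. On the same geometries the more reliable ωB97M-V/def2-TZVP gives this step a gas-phase barrier of 30.1 kcal/mol.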